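Read the groups on the reacting atoms straight off the drawing: `N#CC[C@H:5]1[CH:2]=[CH:9][CH2:4][S@:6](=O)[O:3]1>>N#CC/[CH:5]=[CH:2]\[CH:9]=[CH2:4].O=[S:6]=[O:3]`. As drawn, from left to right, this step is a retro-hetero-Diels-Alder loss of sulfur dioxide from a sultine to a diene.

What sits on the reacting atoms? Take C5 to begin with. It carries one hydrogen and a cyanomethyl group, and inside the ring it is bonded to O3 and to the alkene carbon C2. The cyano group therefore stands one methylene away from C5. Now C4: this is a ring methylene, bonded to S6 and to the alkene carbon C9. And S6? It is bonded to C4 and O3 in the ring, and it bears a doubly bonded oxygen outside the ring. The alkene carbons C2 and C9 each carry one hydrogen. Count the ring of the sultine as drawn and you pass through six atoms: C5, C2, C9, C4, S6 and O3. The cyanomethyl group is the one substituent on its ring carbons other than hydrogen.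

What must happen to reach the right-hand side? Two bonds break, C4-S6 and C5-O3, and the one ring becomes two separate molecules. The four ring carbons leave as the diene, and S6 leaves with O3 and its outer oxygen as sulfur dioxide. No bond forms between atoms that were unbonded in the sultine. The changes elsewhere are changes of order. C2-C5 rises to a double bond, and C4-C9 rises to a double bond. C9-C2 drops to a single bond, and O3-S6 rises to a double bond. In the diene, C5 still holds its cyanomethyl group, at one end of the chain, and C4 has become a methylene end at the other.

At the saddle point the reacting atoms form a ring of six atoms, and its shape is endo. The path runs from that saddle point down to both ends, the sultine on one side and the separated diene and sulfur dioxide on the other. How far have C4-S6 and C5-O3 come at that point, and how does this step stand beside its class?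

A bond's progress is the share made of its change in Wiberg bond order from end to end of the path; the energies, electronic, in the gas phase, at B3LYP-D3(BJ)/def2-SVP, count from the minimum at the reactant end of the path. 26.1 kcal/mol is the barrier, +11.0 kcal/mol the reaction energy. The saddle point has C4-S6 at 2.32 Å (bond order 0.38) and C5-O3 at 1.98 Å (bond order 0.38). On the mean the two breaking bonds have come 58% of their way at the saddle point; the 276 steps of its class computed alike show a median of 55%, eight of ten between 53% and 57%: this step lies at the upper edge of that span, within a point of its end. Of these steps the half with a reaction energy of +7.3 kcal/mol or under has its saddle points at a median of 54%, the other half at 56%: in this class the bonds have come less far at the saddle points of the less uphill steps; this step is of the more uphill half. Three classes computed alike, in the order of their median reaction energies, each with that median and with the median of how far the bonds have come at its saddle points: a 1,3-dipolar cycloaddition of a nitrile ylide to a nitrile, 37 steps: -58.2 kcal/mol, 23%; a 1,3-dipolar cycloaddition of a diazo compound to an imine, 66 steps: -14.9 kcal/mol, 37%; this step's class, 276 steps: +7.3 kcal/mol, 55%. On a next step of this step's class allow for 2 points to either side of the class's median: eight of ten or more of its steps lie within that; less far the less uphill that next step is.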